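Take the structures as drawn, `c1(C(N)=O)c2[n:2][n:7]n(c(=O)n2cn1)CCN(C(=O)OC(C)(C)C)c1ccc(cc1)Cl.c1c(ccc([CH2:5][Br:6])c1)F>>Fc1ccc(cc1)[CH2:5][n+:2]1c2n(c(n(CCN(C(=O)OC(C)(C)C)c3ccc(Cl)cc3)[n:7]1)=O)cnc2C(N)=O.[Br-:6]`, and look at what sits around the reacting atoms. In the substrate N2 is a ring nitrogen with N7 as one neighbour and a ring-fusion carbon as the other, and the carbon beyond that fusion carbon carries the amide group. In the fluorobenzyl bromide C5 is a methylene carbon carrying Br6 and the fluorinated benzene ring. Between the two sides N2-C5 forms and C5-Br6 breaks, and the product has a formal positive charge on N2, with a bromide ion beside it.

The drawing shows a halide displacement at carbon by a pyridine-type nitrogen.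

How high is the barrier of this step? And when a chemist quotes one number for it, which kind of energy stands behind that number, and where does the count begin?

For the numbers, the zero is the isolated molecules, in gas-phase electronic energy, if nothing else is said. OrbMol v2 (a neural network potential) yielded energies and geometries. On that footing the step carries a barrier of 30.4 kcal/mol, in electronic energy, above the isolated molecules. A single initial conformer lies behind the barrier.

What changes when the vibrations enter the count? The low-mode treatment after Grimme gives each vibration an entropy between that of a harmonic oscillator and that of a free rotor, closer to the rotor the softer the vibration, while zero-point energy and enthalpy stay harmonic. Next comes a barrier of 46.9 kcal/mol, in free energy (low modes treated after Grimme, 298 K, 1 atm), above the separated molecules. The barrier from the isolated molecules grows by 16.5 kcal/mol as free energy takes the place of electronic energy.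

Two partners also raise a plain bookkeeping question: does the count begin with the molecules kept apart, or with the two once they have come together? Taken the second way, the step carries a barrier of 41.7 kcal/mol, in electronic energy, above the complex of both partners. The electronic barrier is 11.3 kcal/mol higher from the complex of the two partners than from the isolated molecules. The free-energy figure beside it is a barrier of 42.9 kcal/mol, in free energy, above the complex of both partners. The potential was built to copy ωB97M-V in def2-TZVPD.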